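I start with what is drawn: `CC(C(O[C@H:5](C)COC(C(C)C)=O)=O)C.c1cccc2c1C([N:9](C2=O)[O:4])=O>>C[C:5](OC(=O)C(C)C)COC(C(C)C)=O.[OH:4][N:9]1C(=O)c2ccccc2C1=O`

I read the left side. The substrate has C5 bearing H5, a methyl group, an ester oxygen and a methylene group with a second ester on it. The phthalimide oxyl has O4 on N9. I read the right side. The former H5 is bonded to O4, and C5 has no hydrogen. So C5-H5 breaks and H5-O4 forms.

Read left to right, the step is a hydrogen atom transfer to the phthalimide N-oxyl radical.

That much I can read. Now the forecast. The forecaster was given the structures, the bonds that change, the method and what was asked, and no number.

The forecaster judged the oxyl radical a rather tame abstractor. It thought the new oxygen-hydrogen bond would be only moderately strong because the nitrogen would stabilise the radical. It expected tertiary substitution to weaken the carbon-hydrogen bond. It expected small help from the neighbouring oxygen because those lone pairs would be largely tied up in the ester group. The forecaster concluded that the step would be mildly uphill.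

Polar effects were thought to work against the step. The forecaster reasoned that the electrophilic radical would want positive character on C5 and that the acyloxy and acyloxymethyl groups would withdraw electron density. It concluded that the barrier would stand above that of an activated benzylic or ether position. The forecaster pictured a slightly late transition state. It expected H5 to sit nearer O4 because oxygen-hydrogen bonds would be intrinsically shorter. The forecaster guessed one figure for the barrier and one for each of the two lengths.

Now the calculation. The origin of the structures and energies is the neural network potential OrbMol v2. The potential aims to copy ωB97M-V/def2-TZVPD. Every electronic energy includes a correction from a small network taught on related steps at the potential's target DFT level. The measure is gas-phase electronic energy, from the complex of both partners.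

I ask how high the step stands. The calculation yields an activation barrier of 27.2 kcal/mol. The blind forecast of 17.0 kcal/mol for the barrier came out 10.2 kcal/mol too low. The barrier counts from a single arrangement and conformer of the partners, and a lower one is not ruled out.

I turn to the geometry. I check the radical's own bond in three pictures: N9-O4 measuring 1.25 Å at the reactant end, N9-O4 measuring 1.33 Å in the transition structure and N9-O4 measuring 1.36 Å at the end of the path.

Now the bond that breaks. The reactant has C5-H5 at 1.09 Å at the path's reactant end. The saddle point shows C5-H5 of length 1.36 Å. The guess of 1.32 Å for C5-H5 proved 0.04 Å too short.

Now the bond that forms. The product has an H5-O4 length of 0.98 Å at the path's product end. The optimised saddle point has an H5-O4 distance of 1.18 Å. The forecast of 1.22 Å for H5-O4 ended up 0.04 Å too long. Zero-point energy is left out of the electronic energies, and a hydrogen moves in this step. A hydrogen bond that is not drawn joins the former H5 to a carbonyl oxygen (three bonds from C5) at the end.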